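Here is today's case, with labels on the reacting atoms: `O=[N+]([O-])c1ccc(-c2ccc[c:5]([N:2]=[N+:8]=[N-:4])[n:1]2)cc1>>O=[N+]([O-])c1ccc(-c2ccc[c:5]3[n:2][n:8][n:4][n:1]23)cc1`.

Which bonds have to be made and which broken? N1-N4 has to be made, and that is the one new bond; nothing has to break. C5-N2 gains double-bond character, and N1-C5, N2-N8 and N8-N4 give up double-bond character, though the aromatic product's Kekulé form still shows N8-N4 as double. So you have one bond formed and several bonds that change in order.

Now read the left-hand structure. What do you see? You see a pyridine ring with N1 as its nitrogen. Next to N1 stands C5, and C5 carries the azide group, a chain of three nitrogens: N2 is attached to C5, N8 is the central atom with a formal plus charge, and N4 is the terminal atom with a formal minus charge. On the other side of N1 the pyridine ring carries a phenyl ring, and that phenyl ring bears a nitro group para to the bond between the rings. No atom of the phenyl ring or the nitro group has a label, and no bond there changes.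

How can the azide reach N1? Count along the chain: N1, C5, N2, N8, N4. That is five atoms in a row, so a bond between the two ends, N1 and N4, closes a ring of five. Now read the right-hand structure. There it is: a five-membered ring of C5, N2, N8, N4 and N1, sharing N1 and C5 with the six-membered ring. N1 now has three neighbours, and the formal charges on N8 and N4 are gone as drawn. Does anything enter or leave? Nothing does: one molecule closes on itself, and the product is an isomer of the reactant.

How high is the barrier to this closure?

No structure was relaxed in a solvent: each number there rests on single points at the gas-phase geometries and is set against the gas phase; energies are electronic, at B3LYP-D3(BJ)/def2-SVP, the barrier counted from the minimum at the reactant end of the path; 0.5 kcal/mol or less counts as about the same.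

For this ring closure the calculation finds a barrier of 21.4 kcal/mol in the gas phase.

The conductor-like model lowers the barrier by 1.4 kcal/mol in acetonitrile and lowers it by 0.7 kcal/mol in toluene.

SMD lowers the barrier by 2.3 kcal/mol in acetonitrile and lowers it by 1.3 kcal/mol in toluene.

For acetonitrile SMD leaves the barrier 0.9 kcal/mol below the conductor-like model's, the larger of the two gaps between the models.

Charges are IAO charges.

The labelled atoms are the pyridine nitrogen N1, the ring carbon C5 and the azide nitrogens N2, N8 and N4, and at them N1-N4 forms, C5-N2 gains double-bond character and N1-C5, N2-N8 and N8-N4 give up double-bond character.

Signs aside, the labelled atoms bear 0.38 e less charge at the transition state than at the reactant end of the path.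

Of every 100 steps computed alike whose labelled atoms bear over 0.10 e less charge, signs aside, at the transition state, acetonitrile in the conductor-like model lowers the barrier in 31, leaves it about the same in 36 and raises it in 33: this step is one of the 31 with the lower barrier; in SMD acetonitrile lowers this step's barrier.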